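Which bonds change in the step `C=CC[N+:5](=[CH2:4])[O-:3].CCOC(=O)[C:7]#[CH:8]>>C=CC[N:5]1[CH2:4][C:7](C(=O)OCC)=[CH:8][O:3]1`, and what barrier does the calculation give for it? The nitrogen N5 of `C=CC[N+:5](=[CH2:4])[O-:3]` carries an allyl group, whose terminal carbon-carbon double bond lies outside the labelled atoms. N5 bears a formal positive charge and is doubly bonded to the methylene carbon C4 and singly bonded to O3, which bears a formal negative charge. In `[CH:8]#[C:7]C(=O)OCC` the triple bond C7-C8 has two different ends: C7 carries the ethyl ester group through its carbonyl carbon, and C8 carries one hydrogen. As drawn, from left to right, this step is a 1,3-dipolar cycloaddition of a nitrone to an alkyne. Two bonds form, both between the two molecules. C4-C7 is a new bond from the methylene carbon to the ester-bearing alkyne carbon, and O3-C8 is a new bond from the oxygen to the hydrogen-bearing alkyne carbon. Each end of the three-atom unit C4, N5, O3 thus meets one end of the triple bond. In the same step C4-N5 drops to a single bond and C7-C8 drops to a double bond. At the saddle point the reacting atoms C4, N5, O3, C8 and C7 form a ring of five atoms. The drawn product `C=CC[N:5]1[CH2:4][C:7](C(=O)OCC)=[CH:8][O:3]1` holds a new ring of five atoms, with a carbon-carbon double bond in it. N5 bears the allyl group and O3 bears no formal charge; C4 is a methylene group, C7 keeps the ester group and C8 keeps its hydrogen. Counted from the complex of the two partners: electronic energies, gas phase, geometries from B3LYP-D3(BJ)/def2-SVP throughout. The two molecules first bind to a complex that lies 9.1 kcal/mol below them at B3LYP-D3(BJ)/def2-SVP; from the separated molecules the saddle point stands at 1.5 kcal/mol: the barriers here count from the complex, where the climb starts. The depth of the complex is no sharp number here: in a double-zeta basis close partners borrow each other's basis functions, and that lowers both the complex and the transition state by a few kcal/mol against the separated molecules. 10.6 kcal/mol at B3LYP-D3(BJ)/def2-SVP, 12.5 kcal/mol at ωB97M-V/def2-TZVP: this step's barrier moves by +1.9 kcal/mol between the two. In its class, 230 steps computed alike, the same change comes to +2.4 kcal/mol in the median and to between +0.8 kcal/mol and +3.4 kcal/mol in eight of ten: this step lies inside that span. The barrier at B3LYP-D3(BJ)/def2-SVP with the class's median added came within 1.6 kcal/mol of the barrier at ωB97M-V/def2-TZVP in eight of ten or more of these steps: allow for as much on a next step of the class. This step's own sum, 13.0 kcal/mol, misses its barrier at ωB97M-V/def2-TZVP by 0.5 kcal/mol: within the allowance; with nothing added the two barriers lie 1.9 kcal/mol apart; this step is itself among the 230 steps counted.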